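Which bonds between the labelled atoms have to be made, and which broken, in `CC/[CH:4]=[CH:6]/[C:8](C)=[CH2:7].N#C[C:5]#[CH:3]>>CC[C@H:4]1[CH:6]=[C:8](C)[CH2:7][CH:3]=[C:5]1C#N`? The step drawn here, read from left to right, is a Diels-Alder reaction with an alkyne as the dienophile.

Two bonds form, C7-C3 and C4-C5, each joining a carbon of one molecule to a carbon of the other. No bond breaks outright; the other four changes are changes of order. C8-C6 rises to a double bond. C7-C8 and C6-C4 each drop to a single bond. C3-C5 drops from a triple to a double bond.

What does the diene bring to these bonds? It is an open chain with the carbons C4, C6, C8 and C7 in that sequence, with double bonds C6-C4 and C7-C8 at the two ends and the single bond C8-C6 in the middle.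

What sits on those four carbons? C4 bears an ethyl group and one hydrogen, C6 bears one hydrogen, C8 bears a methyl group, and C7 is a methylene end with two hydrogens.

And the alkyne? Its triple bond C3-C5 joins a carbon bearing one hydrogen, C3, to a carbon bearing the cyano group, C5. The cyano group is drawn alike on both sides of the reaction.

Which end meets which? The methylene end C7 bonds to C3, and C4, with its ethyl group, bonds to C5, with its cyano group. At the saddle point the reacting atoms form a ring of six atoms.

What is new in the product? It holds a six-membered ring with double bonds C8-C6 and C3-C5. C4 is now a stereocentre, drawn in one configuration, and bears the ethyl group, one hydrogen, C5 and C6.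

Counted from the separated molecules: electronic energies, gas phase, geometries from B3LYP-D3(BJ)/def2-SVP throughout. Between B3LYP-D3(BJ)/def2-SVP and ωB97M-V/def2-TZVP this step's barrier moves by +8.7 kcal/mol: from 9.6 kcal/mol to 18.3 kcal/mol. Over 78 steps of the class, computed alike, that change has a median of +5.5 kcal/mol; its middle eight tenths run from +3.9 kcal/mol to +7.8 kcal/mol: this step lies over the upper end of that span. What to allow for on a next step of this class computed alike: 2.3 kcal/mol around the barrier at B3LYP-D3(BJ)/def2-SVP with the class's median added, as in eight of ten or more of these steps. Held against this step: the sum, 15.1 kcal/mol, lies 3.2 kcal/mol from the barrier at ωB97M-V/def2-TZVP, 18.3 kcal/mol: outside the allowance.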